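The groups at the reacting atoms can be read off the reaction as drawn: `COC(=O)O[C:5]1=[C:1](C)[C@H:4]2CC[C@@H:9]1[C:6]2=[O:8]>>COC(=O)O[C:5]1=[CH:9]CC[CH:4]=[C:1]1C.[C-:6]#[O+:8]`. As drawn, from left to right, this step is a cheletropic loss of carbon monoxide from a cyclic ketone to a diene. The ketone carbon C6 carries the doubly bonded O8, and its two carbon neighbours are the bridgehead atoms C4 and C9. C4 and C9 each bear one hydrogen. Each bridgehead is also joined to a methylene group, and these two methylene groups are bonded to one another. The third link between C4 and C9 runs through the alkene carbons: C4 is bonded to C1 and C9 to C5, with C1 and C5 joined by a double bond. C1 bears a methyl group. C5 bears the oxygen of a methyl carbonate group. The reactant is a bridged bicycle: C6 forms a one-atom bridge across a six-membered ring, and that ring holds C4, C1, C5, C9 and the two methylene carbons. Two bonds break, C4-C6 and C9-C6, and both belong to the ketone carbon. The carbon monoxide that leaves holds C6 and O8 alone; C6-O8, drawn as a double bond in the reactant, is drawn as a triple bond in the product, with a formal negative charge on C6 and a formal positive charge on O8. In the remaining ring, C4-C1 rises to a double bond, C5-C9 rises to a double bond, and C1-C5 drops to a single bond. C4 and C9 each keep their hydrogen, C1 keeps the methyl group, and C5 keeps the carbonate oxygen. On geometries from B3LYP-D3(BJ)/def2-SVP throughout: electronic energies in the gas phase, with barriers from the reactant at its lowest located minimum. 36.0 kcal/mol at B3LYP/def2-SVP, 35.6 kcal/mol at B3LYP-D3(BJ)/def2-SVP: this step's barrier moves by -0.4 kcal/mol between the two. Among the 378 steps of its class computed alike the median move is -1.1 kcal/mol; between -1.8 kcal/mol and -0.6 kcal/mol lie eight of ten: this step lies over the upper end of that span. The barrier at B3LYP/def2-SVP with the class's median added came within 0.7 kcal/mol of the barrier at B3LYP-D3(BJ)/def2-SVP in eight of ten or more of these steps: allow for as much on a next step of the class. For this step the sum is 34.9 kcal/mol and the barrier at B3LYP-D3(BJ)/def2-SVP 35.6 kcal/mol: 0.7 kcal/mol apart, within the allowance.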